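`CS[C:2](=[S:6])[O:9][C:8](C)(C)[CH2:1]C1OCCO1>>CS[C:2]([SH:6])=[O:9].C[C:8](C)=[CH:1]C1OCCO1`

`CS[C:2](=[S:6])[O:9][C:8](C)(C)[CH2:1]COC(C)=O>>CS[C:2]([SH:6])=[O:9].CC(=O)OC[CH:1]=[C:8](C)C`

Read from left to right, both reactions drawn here are of one class: each is a Chugaev elimination.

One thing separates the two drawings: the group on C1. The 1,3-dioxolan-2-yl member carries a five-membered ring with two oxygens, attached through the ring carbon between them. The acetoxymethyl member carries a methylene whose oxygen bears an acetyl group. Everything else is shared. Each reactant is a methyl xanthate of a tertiary alcohol: C2 holds a methylthio group, the thione sulfur S6 and O9, and O9 leads to C8, which bears two methyl groups and is joined to the methylene carbon C1. H1 is one of the two hydrogens on C1. In both reactions H1-S6 forms, H1-C1 breaks and C8-O9 breaks. C1-C8 rises to a double bond, O9-C2 rises to a double bond, and C2-S6 drops to a single bond. At the transition state the reacting atoms form a ring of six atoms. The changed group stands directly on C1, a reacting atom. Each reaction gives the same small molecule, where C2 carries the methylthio group, the carbonyl oxygen O9 and the thiol group S6-H1. The other product is an alkene across C1-C8, with two methyl groups on C8 and the changed group on C1.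

The zero of both barriers is the reactant at its lowest located minimum; two barriers that lie 1.0 kcal/mol or less apart count as too close to call; electronic energy and the gas phase hold for every barrier here; one set of geometries, from B3LYP-D3(BJ)/def2-SVP, serves both levels.

For the 1,3-dioxolan-2-yl member the barrier at B3LYP-D3(BJ)/def2-SVP is 28.7 kcal/mol, for the acetoxymethyl member it is 28.8 kcal/mol; at 0.1 kcal/mol apart the two are too close to call.

At ωB97M-V/def2-TZVP the calculation gives 34.7 kcal/mol for the 1,3-dioxolan-2-yl member and 33.5 kcal/mol for the acetoxymethyl member, a gap of 1.2 kcal/mol with the acetoxymethyl member as the lower.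

The 1,3-dioxolan-2-yl member's barrier moves by +6.0 kcal/mol from B3LYP-D3(BJ)/def2-SVP to ωB97M-V/def2-TZVP, the acetoxymethyl member's by +4.7 kcal/mol; the gap between the two, counted as the acetoxymethyl member's barrier less the 1,3-dioxolan-2-yl member's, changes from +0.1 kcal/mol to -1.2 kcal/mol, by 1.3 kcal/mol.

Across 74 counted pairs of 90 reactions in this class, a barrier's move has a median size of 6.0 kcal/mol, a gap's move one of 0.6 kcal/mol, and eight of ten gaps move by no more than 1.2 kcal/mol; among the 55 pairs with a called gap at B3LYP-D3(BJ)/def2-SVP the order is the same at ωB97M-V/def2-TZVP for 45, the other way round for none and too close to call for 10; this pair is among those counted.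

When a further pair of the class is taken up, the gap at B3LYP-D3(BJ)/def2-SVP stands for the gap at ωB97M-V/def2-TZVP, give or take 1.2 kcal/mol in eight cases of ten; the barriers themselves move at least twice as far: 6.0 kcal/mol in the median against 0.6 kcal/mol; what is counted is how the change of level carries through a pair, not the error of either level.

Here the gap moves by 1.3 kcal/mol and so lies beyond the 1.2 kcal/mol that eight of ten keep; at B3LYP-D3(BJ)/def2-SVP the two are too close to call; at ωB97M-V/def2-TZVP the acetoxymethyl member has the lower barrier.

How often such an estimate holds was counted on some computed cases of the class; for further cases it may hold less often.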